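Reading the drawing for the groups on and next to the reacting atoms, I start from the step itself: `C[C@@]1(Cl)C[C@H:5]2[CH:3]=[CH:4][C@@H:1]1[C:6](=O)[O:9]2>>O=[C:6]=[O:9].C[C@@]1(Cl)C[CH:5]=[CH:3][CH:4]=[CH:1]1`. The step drawn here, read from left to right, is a retro-Diels-Alder loss of carbon dioxide from the bicyclic adduct of a 2-pyrone and an alkene. C1 bears one hydrogen and is bonded to the carbonyl carbon C6, to the alkene carbon C4, and to a ring carbon that carries a methyl group and a chlorine. C5 bears one hydrogen and is bonded to the ester oxygen O9, to the alkene carbon C3, and to a ring methylene, which links it to that same chlorine-bearing carbon. C6 and O9 form an ester bridge across the carbon ring, from C1 to C5. The left side is one molecule. The right side holds two: carbon dioxide and a six-membered ring diene. C1-C6 breaks, and C5-O9 breaks. O9-C6 rises to a double bond, and C6, which bears the carbonyl oxygen, ends up as the central carbon of carbon dioxide. In the ring, C1-C4 rises to a double bond, C3-C5 rises to a double bond, and C4-C3 drops to a single bond. A reaction energy is the difference between the separate, relaxed molecules of the two sides; only the level of the energy changes: the geometries are those of B3LYP-D3(BJ)/def2-SVP; the comparison is of electronic energies in the gas phase. This step's reaction energy reads -6.4 kcal/mol at B3LYP-D3(BJ)/def2-SVP and -4.4 kcal/mol at ωB97M-V/def2-TZVP; that is a shift of +2.0 kcal/mol. For this class (384 counted steps), the same change of level shifts the reaction energy by +1.5 kcal/mol in the median, by +0.7 kcal/mol to +2.7 kcal/mol in eight of ten; this step, one of those counted, lies inside that span. For a further step of this class, the reaction energy at ωB97M-V/def2-TZVP is estimated as the one at B3LYP-D3(BJ)/def2-SVP plus 1.5 kcal/mol, with a margin of 1.2 kcal/mol, as far as that span reaches from the median; the margin tells how well the one level can stand in for the other in this class, not how accurate either is. On this step: -6.4 kcal/mol plus 1.5 kcal/mol gives -4.9 kcal/mol, where ωB97M-V/def2-TZVP gives -4.4 kcal/mol, 0.5 kcal/mol away, inside the margin.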